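`O=[C:1]=[C:8](Cl)Cl.COC(=O)C[C:5]#[C:9]C(F)(F)F`

Change the group on C5 and the barrier changes: which other quantity changes along with it?

Notes to self on one reaction drawn five ways, with the (methoxycarbonyl)methyl case as template: `O=[C:1]=[C:8](Cl)Cl.COC(=O)C[C:5]#[C:9]C(F)(F)F>>COC(=O)C[C:5]1=[C:9](C(F)(F)F)[C:8](Cl)(Cl)[C:1]1=O`. Every member starts from the same partner, `O=[C:1]=[C:8](Cl)Cl`, and from a triple bond between C5 and C9. Keep the labels straight: C1 is the carbon bearing oxygen and C8 the carbon bearing the chlorines, both in that same partner. Two bonds form, C8-C9 and C1-C5. C8-C1 drops to a single bond, and the oxygen stays on C1. C5 and C9 end up joined by the double bond of the product. That product, `COC(=O)C[C:5]1=[C:9](C(F)(F)F)[C:8](Cl)(Cl)[C:1]1=O`, carries a four-membered ring. Both chlorines stay on C8, and the trifluoromethyl group sits on C9 in all five.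

What differs is the group on C5 and nothing else. It is bonded directly to a reacting atom, at the other end of the triple bond from the trifluoromethyl group. Sort by the atom that joins it to C5. Three members join through carbon: the (methoxycarbonyl)methyl member `COC(=O)CC#CC(F)(F)F`, the (trimethylsilyl)methyl member `C[Si](C)(C)CC#CC(F)(F)F` and the 1,3-dioxolan-2-yl member `FC(F)(F)C#CC1OCCO1`. In the first two that carbon is a methylene, carrying the ester group in one and the silicon in the other; in the third it is the ring carbon between the two oxygens. The acetyl(methyl)amino member `CC(=O)N(C)C#CC(F)(F)F` joins through nitrogen, and that nitrogen also carries a methyl and an acetyl group. The trimethylsiloxy member `C[Si](C)(C)OC#CC(F)(F)F` joins through oxygen, and that oxygen is bonded to silicon.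

Open questions, then: how high are the barriers, and what moves with them? Does the reaction energy? Does a length at the saddle point? Does a charge on a reacting atom?

Energy convention before any number: here the level is ωB97M-V/def2-TZVP//B3LYP-D3(BJ)/def2-SVP in the gas phase, energies are told in electronic energy and a barrier is measured from the complex of the two partners, save where something else is named. In rising order of the barrier in electronic energy above the complex of the two partners at ωB97M-V/def2-TZVP//B3LYP-D3(BJ)/def2-SVP in the gas phase: the (trimethylsilyl)methyl member, 24.9 kcal/mol, and the trimethylsiloxy member, 25.2 kcal/mol, about the same; the acetyl(methyl)amino member, 26.6 kcal/mol, and the 1,3-dioxolan-2-yl member, 27.6 kcal/mol, about the same; the (methoxycarbonyl)methyl member, 28.8 kcal/mol. The spread is a range of 3.9 kcal/mol between the lowest and the highest value of the barrier in electronic energy above the complex of the two partners at ωB97M-V/def2-TZVP//B3LYP-D3(BJ)/def2-SVP in the gas phase in the series. Beside it stands a range of 3.5 kcal/mol between the lowest and the highest value of the barrier in electronic energy above the complex of the two partners at B3LYP-D3(BJ)/def2-SVP in the gas phase in the series.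

One quantity at a time, beginning with the two ends of the path. In rising order of the reaction energy in electronic energy between the minima at the two ends of the path at ωB97M-V/def2-TZVP//B3LYP-D3(BJ)/def2-SVP in the gas phase: the trimethylsiloxy member, -59.2 kcal/mol; the (trimethylsilyl)methyl member, -53.7 kcal/mol; the acetyl(methyl)amino member, -52.0 kcal/mol, and the 1,3-dioxolan-2-yl member, -51.4 kcal/mol, and the (methoxycarbonyl)methyl member, -51.2 kcal/mol, about the same. Does the reaction energy go along with the barrier here? Among the five members, in every pair that differs in both, the lower barrier in electronic energy above the complex of the two partners at ωB97M-V/def2-TZVP//B3LYP-D3(BJ)/def2-SVP in the gas phase goes with the lower reaction energy between the minima at the two ends of the path; in two further pairs the barrier differs though the reaction energy does not.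

Now the saddle point itself. For what comes next, the bond orders are of Wiberg's kind, in the IAO basis and the charges are IAO charges, at B3LYP-D3(BJ)/def2-SVP. How far along is the path there? The transition state is early in all five members. Of the two new bonds, which has come further? Start with the groups joined through nitrogen and oxygen: at the transition state of the acetyl(methyl)amino member, C1-C5 is further along than C8-C9, and at the transition state of the trimethylsiloxy member, C1-C5 is further along than C8-C9. For the three joined through carbon, at the transition state of the (methoxycarbonyl)methyl member, C1-C5 is further along than C8-C9; at the transition state of the (trimethylsilyl)methyl member, C1-C5 is further along than C8-C9; and at the transition state of the 1,3-dioxolan-2-yl member, C1-C5 is further along than C8-C9.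

The length of C1-C5 comes next. In rising order of the length of C1-C5 at the transition state: the trimethylsiloxy member, 1.73 Å, and the (methoxycarbonyl)methyl member, 1.74 Å, and the (trimethylsilyl)methyl member, 1.74 Å, about the same; the 1,3-dioxolan-2-yl member, 1.78 Å; the acetyl(methyl)amino member, 1.84 Å. And the other new bond, C8-C9? Three of the optimised structures have C8-C9 measuring 2.82 Å at the transition state of the (methoxycarbonyl)methyl member, C8-C9 measuring 2.70 Å at the transition state of the (trimethylsilyl)methyl member and C8-C9 measuring 2.77 Å at the transition state of the acetyl(methyl)amino member. The remaining two have C8-C9 measuring 2.74 Å at the transition state of the trimethylsiloxy member and C8-C9 measuring 2.99 Å at the transition state of the 1,3-dioxolan-2-yl member. Does the C8-C9 distance at the transition state go along with the barrier? Among the five members, in six of the seven pairs that differ in both, the lower barrier in electronic energy above the complex of the two partners at ωB97M-V/def2-TZVP//B3LYP-D3(BJ)/def2-SVP in the gas phase goes with the shorter C8-C9 distance at the transition state, in the other one with the longer; in one further pair the barrier differs though that distance does not.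

Now the atom that bears the varied group. In rising order of the charge on C5 at the transition state: the 1,3-dioxolan-2-yl member, -0.02 e; the (methoxycarbonyl)methyl member, 0.05 e; the (trimethylsilyl)methyl member, 0.08 e; the acetyl(methyl)amino member, 0.13 e; the trimethylsiloxy member, 0.26 e. Does the charge on C5 go along with the barrier? Among the five members, in six of the eight pairs that differ in both, the lower barrier in electronic energy above the complex of the two partners at ωB97M-V/def2-TZVP//B3LYP-D3(BJ)/def2-SVP in the gas phase goes with the more positive charge on C5 at the transition state, in the other two with the more negative.

C9 is the other carbon of the triple bond, the one bearing the trifluoromethyl group. In rising order of the charge on C9 at the transition state: the trimethylsiloxy member, -0.10 e, and the acetyl(methyl)amino member, -0.08 e, about the same; the (trimethylsilyl)methyl member, -0.03 e, and the (methoxycarbonyl)methyl member, -0.01 e, and the 1,3-dioxolan-2-yl member, -0.01 e, about the same.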